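Which bonds change, and between which labelled atoms, in the step `CC(=O)[C:1]#[N+:2][O-:6].C/[N:8]=[CH:4]/CC(F)(F)F>>CC(=O)[C:1]1=[N:2][O:6][C@@H:4](CC(F)(F)F)[N:8]1C`?

An acetyl group sits on C1 of `CC(=O)[C:1]#[N+:2][O-:6]`, the carbon at one end of the chain C1, N2, O6; C1 is triple-bonded to N2, N2 bears a formal positive charge and O6 a formal negative charge. In `C/[N:8]=[CH:4]/CC(F)(F)F`, N8 bears a methyl group and is double-bonded to C4, and C4 bears one hydrogen and a methylene group that ends in a trifluoromethyl group.

As drawn, from left to right, this step is a 1,3-dipolar cycloaddition of a nitrile oxide to an imine.

The new bond C1-N8 forms between the carbon end of the chain and the imine nitrogen, and the new bond O6-C4 forms between the oxygen end of the chain and the imine carbon. N8-C4 drops to a single bond, and C1-N2 is drawn as a double bond in `CC(=O)[C:1]1=[N:2][O:6][C@@H:4](CC(F)(F)F)[N:8]1C`, where no atom carries a formal charge. The ring of the product runs through C1, N2, O6, C4 and N8. In it, N8 is bonded to three carbon atoms, and C4 is a stereocentre, drawn with one configuration, bonded to O6, N8, its hydrogen and the methylene carbon.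

Barriers are heights above the separated molecules; the barriers told here are electronic energies, all at B3LYP-D3(BJ)/def2-SVP; nothing was optimised in a solvent model: the gas-phase geometries are kept, and the energy in such a model is computed on them as they are.

For this step a barrier of 4.2 kcal/mol in the gas phase stands beside one of 4.6 kcal/mol in a conductor-like polarizable continuum model of toluene; the shift with the change of medium is +0.4 kcal/mol.

Looking at all 73 counted steps of this class, the barrier shifts by a median of +1.1 kcal/mol, in eight of ten steps by +0.4 kcal/mol to +1.7 kcal/mol; this step, itself counted, lies at the lower edge of that span.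

For a further step that belongs to this class, its barrier in the gas phase plus 1.1 kcal/mol stands for the one in the conductor-like model of toluene, plus or minus 0.7 kcal/mol, the span's greatest distance from the median; the margin is on the shift alone, not on how true the continuum model is; the margin of this class is larger than half of its median shift (0.7 kcal/mol against 1.1 kcal/mol): in eight of ten counted steps the barrier shifts the same way, by +0.4 kcal/mol at one end and +1.7 kcal/mol at the other.

Worked through for this step, 4.2 kcal/mol plus 1.1 kcal/mol equals 5.3 kcal/mol, and the calculation in the conductor-like model of toluene has 4.6 kcal/mol; the gap, 0.7 kcal/mol, lies inside the margin; the barrier in the gas phase, left as it is, lies 0.4 kcal/mol from the value computed in the conductor-like model of toluene: nearer than the rule's estimate.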